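`[CH:9]#[N+:2][CH2-:7].O=[N+]([O-])/[CH:6]=[CH:5]/C1CC1`

Are C9-C5 and C7-C6 the bonds to be made, and is any bond to be broken, in `[CH:9]#[N+:2][CH2-:7].O=[N+]([O-])/[CH:6]=[CH:5]/C1CC1>>O=[N+]([O-])[C@H:6]1[CH2:7][N:2]=[CH:9][C@@H:5]1C1CC1`?

The step drawn here, read from left to right, is a 1,3-dipolar cycloaddition of a nitrile ylide to an alkene.

What stands on the left? One molecule is a chain of three heavy atoms: C9, N2 and C7. C9 bears one hydrogen and is triply bonded to N2. N2 carries a formal positive charge, and C7, a methylene end, carries a formal negative charge. The other molecule is an alkene, its double bond lying between C5 and C6 and drawn trans. C6 carries the nitro group, and C5 carries the cyclopropyl group.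

What stands on the right? There is one molecule, built on a ring of five atoms. C5 and C6 are stereocentres in the drawing.

Which bonds change? C9-C5 forms and C7-C6 forms, and these two new bonds close the ring through C6, C7, N2, C9 and C5. No bond is broken outright in the drawing. C5-C6 drops to a single bond. N2 and C9 are joined by a double bond in place of the triple one. The formal charges on N2 and C7 are gone.

The level is B3LYP-D3(BJ)/def2-SVP in the gas phase, for geometries and harmonic frequencies too; in this class two molecules become one; for both reaction energies the reactant side's energy is taken off the product side's: a difference between the separate, relaxed molecules of the two sides. In electronic energy the reaction energy is -67.9 kcal/mol, with zero-point energy -61.6 kcal/mol: this step's correction comes to +6.3 kcal/mol. Every vibration keeps some energy even at absolute zero, its zero-point energy; one molecule made from two has more vibrations than the two had together. Over 22,029 computed steps of every class in which two molecules become one (up to 28 non-hydrogen atoms), the median correction is +4.5 kcal/mol, four in five from +3.4 kcal/mol to +5.6 kcal/mol; so a step of no known class is estimated by its electronic reaction energy plus 4.5 kcal/mol, with 1.1 kcal/mol as the margin. That count is mostly of cycloadditions, though, and a whole class of any kind can lie outside its margin. +6.1 kcal/mol is the median correction of 262 counted steps of this one class; four in five of them lie from +5.6 kcal/mol to +6.6 kcal/mol; this step lies inside that range. The finer rule puts the reaction energy with zero-point energy of a further step of the class at its electronic reaction energy plus 6.1 kcal/mol, margin 0.5 kcal/mol, as far as that range reaches from the median; both margins are on the correction between the two kinds of energy, neither on the level's own error. Worked on this step, the rule by the count of molecules gives -63.4 kcal/mol; computed: -61.6 kcal/mol; 1.8 kcal/mol apart, outside the count's margin of 1.1 kcal/mol. With the class's median instead, -67.9 kcal/mol plus 6.1 kcal/mol makes -61.8 kcal/mol, 0.2 kcal/mol away from the computed -61.6 kcal/mol, inside the class's margin of 0.5 kcal/mol; the nearer estimate is the class's. This step's electronic reaction energy is better taken from ωB97M-V/def2-TZVP, which on the same geometries gives -75.0 kcal/mol.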